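`[N-:7]=[N+:5]=[O:1].Clc1ccc([C:4]#[CH:3])cc1`

The ring I start from is that of the reacting atoms at the saddle point: five atoms, O1, N5, N7, C4 and C3, and I read them off the reaction, `[N-:7]=[N+:5]=[O:1].Clc1ccc([C:4]#[CH:3])cc1>>Clc1ccc(-[c:4]2[n:7][n:5][o:1][cH:3]2)cc1`. As drawn, from left to right, this step is a 1,3-dipolar cycloaddition of nitrous oxide to an alkyne. N7, N5 and O1 make up the chain of nitrous oxide, with the negative formal charge on N7 and the positive one on N5. C3 and C4 are the two carbons of the triple bond. C3 carries the hydrogen, and C4 carries the chlorinated benzene ring. Two bonds must form: O1-C3 and N7-C4. O1 and N7 are the two ends of the chain, so each end finds one carbon, and N5 stays between them.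

The saddle point and the minima on both sides were optimised at B3LYP-D3(BJ)/def2-SVP. Every other level I use is a single point on those structures. So I have three questions. How high is the saddle point? What is the reaction energy? How far do these numbers differ from level to level?

Unless the sentence names something else, read every energy as electronic energy at B3LYP-D3(BJ)/def2-SVP in the gas phase and every barrier as measured from the separated molecules. For the saddle point the calculation gives a barrier of 24.5 kcal/mol in electronic energy above the separated molecules at B3LYP-D3(BJ)/def2-SVP in the gas phase. The whole step carries a -44.4 kcal/mol reaction energy in electronic energy between the separate, relaxed molecules of the two sides at B3LYP-D3(BJ)/def2-SVP in the gas phase. That is my reference pair, and I write it down before moving on.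

Now I keep the functional and change the basis set. What does B3LYP-D3(BJ)/def2-TZVP give? I get a barrier of 28.0 kcal/mol in electronic energy above the separated molecules at B3LYP-D3(BJ)/def2-TZVP//B3LYP-D3(BJ)/def2-SVP in the gas phase. The whole step carries a -38.6 kcal/mol reaction energy in electronic energy between the separate, relaxed molecules of the two sides at B3LYP-D3(BJ)/def2-TZVP//B3LYP-D3(BJ)/def2-SVP in the gas phase. From B3LYP-D3(BJ)/def2-SVP to B3LYP-D3(BJ)/def2-TZVP//B3LYP-D3(BJ)/def2-SVP the barrier, counted from the separated molecules, rises by 3.5 kcal/mol; both barriers are in electronic energy in the gas phase.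

Next, another functional. What does PBE0-D3(BJ)/def2-TZVP make of the same structures? Its answer for the saddle point is a barrier of 27.6 kcal/mol in electronic energy above the separated molecules at PBE0-D3(BJ)/def2-TZVP//B3LYP-D3(BJ)/def2-SVP in the gas phase. For the whole step I note a -46.7 kcal/mol reaction energy in electronic energy between the separate, relaxed molecules of the two sides at PBE0-D3(BJ)/def2-TZVP//B3LYP-D3(BJ)/def2-SVP in the gas phase. From B3LYP-D3(BJ)/def2-SVP to PBE0-D3(BJ)/def2-TZVP//B3LYP-D3(BJ)/def2-SVP the barrier, counted from the separated molecules, rises by 3.1 kcal/mol; both barriers are in electronic energy in the gas phase.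

A third functional comes with two basis sets, and I take them one after the other. I begin with M06-2X/6-31G(d). The saddle point stands at a barrier of 28.2 kcal/mol in electronic energy above the separated molecules at M06-2X/6-31G(d)//B3LYP-D3(BJ)/def2-SVP in the gas phase. The step as a whole carries a -50.8 kcal/mol reaction energy in electronic energy between the separate, relaxed molecules of the two sides at M06-2X/6-31G(d)//B3LYP-D3(BJ)/def2-SVP in the gas phase. From B3LYP-D3(BJ)/def2-SVP to M06-2X/6-31G(d)//B3LYP-D3(BJ)/def2-SVP the barrier, counted from the separated molecules, rises by 3.7 kcal/mol; both barriers are in electronic energy in the gas phase.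

Same functional, other basis set: M06-2X/6-311+G(d,p). Here I get a barrier of 30.4 kcal/mol in electronic energy above the separated molecules at M06-2X/6-311+G(d,p)//B3LYP-D3(BJ)/def2-SVP in the gas phase. The whole step carries a -44.0 kcal/mol reaction energy in electronic energy between the separate, relaxed molecules of the two sides at M06-2X/6-311+G(d,p)//B3LYP-D3(BJ)/def2-SVP in the gas phase. From B3LYP-D3(BJ)/def2-SVP to M06-2X/6-311+G(d,p)//B3LYP-D3(BJ)/def2-SVP the barrier, counted from the separated molecules, rises by 5.9 kcal/mol; both barriers are in electronic energy in the gas phase.

One level remains, ωB97X-D/def2-TZVP. What does it give for this saddle point? The answer is a barrier of 32.9 kcal/mol in electronic energy above the separated molecules at ωB97X-D/def2-TZVP//B3LYP-D3(BJ)/def2-SVP in the gas phase. For the whole step I note a -42.2 kcal/mol reaction energy in electronic energy between the separate, relaxed molecules of the two sides at ωB97X-D/def2-TZVP//B3LYP-D3(BJ)/def2-SVP in the gas phase. From B3LYP-D3(BJ)/def2-SVP to ωB97X-D/def2-TZVP//B3LYP-D3(BJ)/def2-SVP the barrier, counted from the separated molecules, rises by 8.4 kcal/mol; both barriers are in electronic energy in the gas phase.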